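The question is what changes, bond by bond, in the step `COc1ccc([C:3](=[CH2:2])[CH2:9][O:7][C:8](OC)=[S:6])cc1>>COc1ccc([C:3]([CH2:2][S:6][C:8](OC)=[O:7])=[CH2:9])cc1`, and where that step stands in its class. C3 bears a para-methoxyphenyl ring, C8 bears a methoxy group, and C2 and C9 each carry two hydrogens. As drawn, from left to right, this step is a [3,3] rearrangement of an O-allylic thiono compound to the S-allylic thiolo compound, drawn as one step.

The reactant, `[CH2:2]=[C:3]([CH2:9][O:7][C:8](=[S:6])OC)c1ccc(OC)cc1`, holds the reacting atoms in an open chain of six. C2 is a terminal methylene carbon, double-bonded to C3, and the alkene carbon C3 is joined to the methylene carbon C9. C9 is bonded to O7, O7 links C9 to C8, and C8 carries S6 as a thiocarbonyl sulfur. The two ends of this chain, C2 and S6, have no bond between them in the reactant.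

The product, `[CH2:9]=[C:3]([CH2:2][S:6][C:8](=[O:7])OC)c1ccc(OC)cc1`, has C9 as its terminal methylene carbon, double-bonded to C3. C2 is a methylene carbon that links C3 to S6, S6 links C2 to C8, and C8 carries O7 as a carbonyl oxygen. C3 is again an alkene carbon, now with the aryl ring and C2 as its two substituents.

On the product side, S6-C2 forms as the new bond, between sulfur and a carbon that has no heteroatom on it in the reactant. O7-C9 breaks, which leaves C3 as the one carbon neighbour of C9. C3-C2 drops to a single bond, and C9-C3 rises to a double bond. C8-O7 rises to a double bond, and S6-C8 drops to a single bond.

A reaction energy is the difference between the reactant and the product, each at its lowest located minimum; only the level of the energy changes: the geometries are those of B3LYP-D3(BJ)/def2-SVP; the energies are electronic, in the gas phase. This step's reaction energy reads -15.0 kcal/mol at M06-2X/def2-TZVP and -16.6 kcal/mol at ωB97M-V/def2-TZVP, a shift of -1.6 kcal/mol. In this class, with 344 steps counted, shifts run from -1.8 kcal/mol to -1.1 kcal/mol in eight cases of ten, with a median of -1.4 kcal/mol; among those counted, this step lies inside that span. Given a further step of the class, take 1.4 kcal/mol off its reaction energy at M06-2X/def2-TZVP to estimate the one at ωB97M-V/def2-TZVP, give or take 0.4 kcal/mol, as far as that span reaches from the median; the margin is on the shift between the two levels alone, not on how accurate either level is. For this step the rule yields -15.0 kcal/mol less 1.4 kcal/mol, that is -16.4 kcal/mol, where ωB97M-V/def2-TZVP gives -16.6 kcal/mol, a gap of 0.2 kcal/mol, inside the margin.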